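What do these two molecules carry at their reacting atoms, and which atoms end up joined to which?

Start with the drawing, where every group can be read off: `C/[N:7]=[N+:5](\C)[N-:4]C(=O)C(F)(F)F.CC(=O)O[CH:9]=[CH2:6]>>CC(=O)O[C@H:9]1[N:7](C)[N:5](C)[N:4](C(=O)C(F)(F)F)[CH2:6]1`.

As drawn, from left to right, this step is a 1,3-dipolar cycloaddition of an azimine to an alkene.

In the azimine, a chain of three nitrogens runs N7, N5, N4. N7 carries a methyl group and is drawn with a double bond to N5. N5 carries a second methyl group and the formal positive charge. N4 carries the formal negative charge and is bonded to the carbonyl carbon of a trifluoroacetyl group, with the trifluoromethyl group on the far side of that carbonyl.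

The alkene partner is an acetate ester. C9 carries one hydrogen and the ester oxygen of the acetoxy group, and C6, at the other end of the double bond, is a methylene end with two hydrogens.

The product is a single molecule, built on a saturated ring of five atoms: three nitrogens and two carbons. Its drawing has no formal charge on any atom.

Two bonds form. N7-C9 joins the methyl-bearing end of the nitrogen chain to the acetoxy-bearing carbon, and N4-C6 joins the acylated end of that chain to the methylene carbon. N7-N5 drops to a single bond, and C9-C6 drops to a single bond.

In the ring, N7 has three neighbours: C9, N5 and its methyl carbon. N4 has N5, C6 and the carbonyl carbon. C9 is a stereocentre, drawn with a defined configuration.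

A reaction energy is the difference between the separate, relaxed molecules of the two sides; the energies are electronic, in the gas phase; one set of geometries, optimised at B3LYP-D3(BJ)/def2-SVP, serves both levels.

At B3LYP-D3(BJ)/def2-SVP this step's reaction energy is -48.1 kcal/mol; at B3LYP-D3(BJ)/def2-TZVP it is -37.6 kcal/mol; the shift is +10.5 kcal/mol.

In this class, with 232 steps counted, the shift has its median at +10.0 kcal/mol; +8.5 kcal/mol to +11.5 kcal/mol holds eight of ten; this step is among those counted and lies inside that span.

On a further step of the class, the estimate of the reaction energy at B3LYP-D3(BJ)/def2-TZVP is the value at B3LYP-D3(BJ)/def2-SVP plus 10.0 kcal/mol; 1.5 kcal/mol is the margin, that span's farthest reach from its median; that margin is on the change of level alone.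

This step by the rule: -48.1 kcal/mol plus 10.0 kcal/mol comes to -38.1 kcal/mol; the calculation at B3LYP-D3(BJ)/def2-TZVP has -37.6 kcal/mol, 0.5 kcal/mol away, inside the margin. With the geometries unchanged, a better level, ωB97M-V/def2-TZVP, gives this step a reaction energy of -49.0 kcal/mol.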